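I need the bonds to make and break in `C[Se:6]c1ccncc1.C[C:5](=[O:3])[O:9][OH:2]>>C[Se@@:6](c1ccncc1)=[O:2].C[C:5]([OH:3])=[O:9]`. Se6-O2 forms and H2-O3 forms. O2-H2 breaks and O2-O9 breaks. In the selenide, Se6 carries a methyl group and a pyridine ring. In the peracid, C5 carries a methyl group, a double bond to O3 and a single bond to O9, and O9 is joined to O2, which holds H2. So O2 moves onto Se6, and H2 moves from O2 to O3. C5-O3 drops to a single bond. O9-C5 rises to a double bond. The step drawn here, read from left to right, is an oxidation of a selenide to the selenoxide by a peracid.

Now the open questions. What is the barrier of this step? Which kind of energy do I quote it in? From which zero do I count?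

I fix my convention now: what follows is electronic energy at ωB97M-V/def2-TZVP on geometries from B3LYP-D3(BJ)/def2-SVP in the gas phase wherever nothing else is named, with each barrier counted from the separated molecules. This saddle point has a barrier of 16.1 kcal/mol above the separated molecules, in electronic energy at ωB97M-V/def2-TZVP//B3LYP-D3(BJ)/def2-SVP in the gas phase. I turn to zero-point energy and write down a barrier of 15.4 kcal/mol above the separated molecules, in electronic energy with zero-point energy at ωB97M-V/def2-TZVP//B3LYP-D3(BJ)/def2-SVP in the gas phase.

The enthalpy of activation is the enthalpy of the transition state minus that of the reactants, the heat taken up at constant pressure on the way to the saddle point. For this step I note a barrier of 15.8 kcal/mol above the separated molecules, in enthalpy at ωB97M-V/def2-TZVP//B3LYP-D3(BJ)/def2-SVP in the gas phase.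

The calculation places the step at a barrier of 25.9 kcal/mol above the separated molecules, in free energy (harmonic, 1 atm) at ωB97M-V/def2-TZVP//B3LYP-D3(BJ)/def2-SVP in the gas phase. I change the treatment of the low modes. That leaves me with a barrier of 27.7 kcal/mol above the separated molecules, in free energy (low modes after Grimme, 1 atm) at ωB97M-V/def2-TZVP//B3LYP-D3(BJ)/def2-SVP in the gas phase.

Now the standard state. With the harmonic treatment I write down a barrier of 24.0 kcal/mol above the separated molecules, in free energy (harmonic, 1 M) at ωB97M-V/def2-TZVP//B3LYP-D3(BJ)/def2-SVP in the gas phase. With the low-mode treatment I write down a barrier of 25.8 kcal/mol above the separated molecules, in free energy (low modes after Grimme, 1 M) at ωB97M-V/def2-TZVP//B3LYP-D3(BJ)/def2-SVP in the gas phase.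

Next, the starting point. Up to here my zero has been the separated molecules. The other zero is the complex of the two partners, the minimum at the reactant end of the path. Counting from it, I get a barrier of 23.7 kcal/mol above the complex of the two partners, in electronic energy at ωB97M-V/def2-TZVP//B3LYP-D3(BJ)/def2-SVP in the gas phase. The same zero in free energy gives a barrier of 20.9 kcal/mol above the complex of the two partners, in free energy (harmonic, 1 atm) at ωB97M-V/def2-TZVP//B3LYP-D3(BJ)/def2-SVP in the gas phase.

How far apart do the two zeros lie? Counted from the complex of the two partners the barrier in electronic energy at B3LYP-D3(BJ)/def2-SVP in the gas phase is 11.3 kcal/mol higher than counted from the separated molecules. One caution: in a basis of this size each partner borrows the other's basis functions once the two are close, which lowers the complex and the transition state by a few kcal/mol against the separated molecules (basis-set superposition).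

Now I go to the end of the step. The path shows a reaction energy of -31.8 kcal/mol between the minima at the two ends of the path, in electronic energy at B3LYP-D3(BJ)/def2-SVP in the gas phase. The path has a reaction energy of -35.5 kcal/mol between the minima at the two ends of the path, in electronic energy at ωB97M-V/def2-TZVP//B3LYP-D3(BJ)/def2-SVP in the gas phase.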